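In `C[C:7]1=[CH:8][CH2:11][CH:1]=[C:6](c2ccc(Cl)cc2)[CH2:10]1>>C[c:7]1[cH:8][cH:11][cH:1][c:6](-c2ccc(Cl)cc2)[cH:10]1.[H][H]`, H11-H10 forms, and H11-C11 and C10-H10 break.

As drawn, from left to right, this step is a loss of dihydrogen from a cyclohexa-1,4-diene to an arene.

What is the reactant? `C[C:7]1=[CH:8][CH2:11][CH:1]=[C:6](c2ccc(Cl)cc2)[CH2:10]1` is a six-membered carbon ring with the double bonds C8-C7 and C6-C1. Its two methylene carbons are C10, joined to C7 and C6, and C11, joined to C8 and C1.

What sits at the reacting atoms? C10 carries H10 and a further hydrogen, and C11 carries H11 and a further hydrogen. On the neighbours of C10, C7 bears a methyl group and C6 a para-chlorophenyl group. The neighbours of C11, C8 and C1, each bear one hydrogen.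

What comes out? C10 gives up H10, C11 gives up H11, and these two atoms leave as `[H][H]`, dihydrogen. The ring becomes the benzene ring of `C[c:7]1[cH:8][cH:11][cH:1][c:6](-c2ccc(Cl)cc2)[cH:10]1`, with the methyl and chlorophenyl groups meta to each other across C10.

Which ring bonds change? C11-C8, C11-C1, C7-C10 and C10-C6, single in the reactant, gain double-bond character. C8-C7 and C6-C1, double in the reactant, become ring bonds of the arene.

Each barrier stands above the reactant at its lowest located minimum; no structure was relaxed in a solvent model: each such model acts on the gas-phase geometries as they are; the level is B3LYP-D3(BJ)/def2-SVP throughout, and the kind of energy is electronic. The barrier of this step is 45.9 kcal/mol in a conductor-like polarizable continuum model of acetonitrile, 46.2 kcal/mol in the SMD (solvation model based on density) continuum model of acetonitrile: a change of +0.3 kcal/mol. Taking the 117 counted steps of the class together, the shifts centre on a median of +0.3 kcal/mol, with eight of ten inside +0.2 kcal/mol to +0.3 kcal/mol; this step belongs to those counted and lies at the upper edge of that span. As for a further step of this class, its barrier in the conductor-like model of acetonitrile plus 0.3 kcal/mol stands for the one in the SMD model of acetonitrile, plus or minus 0.1 kcal/mol, the farthest that the span runs from its median; such a margin leaves each model's own error aside. Put to this step, the rule gives 45.9 kcal/mol plus 0.3 kcal/mol, or 46.2 kcal/mol: to the tenth the barrier computed in the SMD model of acetonitrile; the barrier in the conductor-like model of acetonitrile, left as it is, lies 0.3 kcal/mol from the value computed in the SMD model of acetonitrile.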